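I start with the drawing, `C[C:4](=[CH2:7])[CH2:5]/[CH:9]=[CH:8]/C`. C4 carries a methyl group and a terminal methylene, C7. C4 is also bonded to the methylene C5. C5 links to C9, and C9 is doubly bonded to C8. C8 carries a methyl group and the hydrogen H8. That gives two double bonds with one saturated carbon between them.

Now the products, `C[C:8]#[CH:9]` and `C[C:4]([CH3:7])=[CH2:5]`. I compare atom by atom. H8 has left C8 and sits on C7. I write it down: C7-H8 forms, H8-C8 breaks. The two fragments are separate, so C5-C9 breaks as well. What is left has to readjust. C8-C9 rises to a triple bond. C4-C5 rises to a double bond. C7-C4 drops to a single bond. Six bonds change in this step.

I trace the reacting atoms round: C7, H8, C8, C9, C5, C4, and back to C7. At the saddle point the reacting atoms form a ring of six atoms. One molecule goes in, two come out.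

Now I need energies, and I must fix the convention before anything else. Here the level is B3LYP-D3(BJ)/def2-SVP in the gas phase and the energies are given in electronic energy, unless something else is named; a barrier is counted from the minimum at the reactant end of the path. The saddle point and the minima on both sides were optimised at that level. Every other level is a single point on those geometries.

My questions are these. What does the dispersion term do to the barrier? What does a change of level do to it? How high is the barrier at each level? I leave them open and take the levels one by one.

The dispersion term comes up at the start: at B3LYP-D3(BJ)/def2-SVP, in electronic energy, the D3(BJ) dispersion term moves the barrier, counted from the minimum at the reactant end of the path, by 0.6 kcal/mol, which counts as about the same.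

Then the next level. The calculation finds that going from B3LYP-D3(BJ)/def2-SVP to M06-2X/def2-TZVP//B3LYP-D3(BJ)/def2-SVP, in electronic energy in the gas phase, raises the barrier, counted from the minimum at the reactant end of the path, by 2.5 kcal/mol.

One level remains. Here going from B3LYP-D3(BJ)/def2-SVP to ωB97M-V/def2-TZVP//B3LYP-D3(BJ)/def2-SVP, in electronic energy in the gas phase, raises the barrier, counted from the minimum at the reactant end of the path, by 4.2 kcal/mol.

Those are the shifts. Now the barriers themselves, in the same order of levels. For this one saddle point, the barrier in electronic energy above the minimum at the reactant end of the path in the gas phase, always with the saddle point and the minima on both sides as optimised at B3LYP-D3(BJ)/def2-SVP, comes to 67.4 kcal/mol at B3LYP-D3(BJ)/def2-SVP, 68.0 kcal/mol at B3LYP/def2-SVP, 70.0 kcal/mol at M06-2X/def2-TZVP and 71.6 kcal/mol at ωB97M-V/def2-TZVP.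

What remains is the energy between the two ends of the path. I begin with the geometry's own level, where the computed value is a reaction energy of 35.0 kcal/mol in electronic energy between the minima at the two ends of the path at B3LYP-D3(BJ)/def2-SVP in the gas phase. With the dispersion term left out, I find a reaction energy of 32.6 kcal/mol in electronic energy between the minima at the two ends of the path at B3LYP/def2-SVP//B3LYP-D3(BJ)/def2-SVP in the gas phase. The next single point yields a reaction energy of 31.0 kcal/mol in electronic energy between the minima at the two ends of the path at M06-2X/def2-TZVP//B3LYP-D3(BJ)/def2-SVP in the gas phase. The remaining single point comes out as a reaction energy of 32.3 kcal/mol in electronic energy between the minima at the two ends of the path at ωB97M-V/def2-TZVP//B3LYP-D3(BJ)/def2-SVP in the gas phase.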